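Student: When the peracid meets this vinyl boronic ester, which bonds go in what sequence, and where does the top of the hill lie?

Tutor: Start with what the drawings show. The alkene is `COB(OC)[CH:10]=[CH2:7]`. C10 carries the boron atom, which itself bears two methoxy groups, and C7 is an unsubstituted methylene end. The other partner is `C[C:8](=[O:2])[O:3][OH:1]`. Here O1 is the outer oxygen of the peroxide unit, bonded to H1 on one side and to O3 on the other; O3 is attached to the carbonyl carbon C8, whose doubly bonded oxygen is O2. The products are the three-membered cyclic ether `COB(OC)[C@@H:10]1[CH2:7][O:1]1` and the acid `C[C:8]([OH:2])=[O:3]`. Reading one side against the other, C7-O1 forms and C10-O1 forms, so O1 ends up bridging the two carbons. O1-O3 breaks, O1-H1 breaks, and H1-O2 forms, so the hydrogen is handed across to the former carbonyl oxygen.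

Now to what one would expect from the structures alone. The forecaster reasoned that boron on C10 should draw electron density out of the double bond. It reasoned that the alkene would therefore react more slowly with the peracid oxygen, and that the methoxy groups on boron should soften this penalty. The forecaster expected the oxygen transfer to run ahead of the hydrogen shift, so that C10-O1 would change before O1-H1. The forecaster pictured the peroxide bond and the carbon-oxygen bonds as midway at the saddle point, so it guessed a central transition state. It thought that the hydrogen shift would make a distinct second phase behind the saddle point, so two stages were expected.

Before we walk the path, two conventions. For the energies, the level is B3LYP-D3(BJ)/def2-SVP in the gas phase and the energies are given in electronic energy, unless something else is named; a barrier is counted from the complex of the two partners. For the bonds, by bond order is meant the Wiberg bond order in the IAO basis.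

On the way up, look at the peroxide bond, at the two carbon-oxygen contacts and at where H1 sits: at 25% of the stretch of the path in which the bonds change the electronic energy at B3LYP-D3(BJ)/def2-SVP in the gas phase is 18.5 kcal/mol above the complex of the two partners, with C7-O1 at 2.27 Å (bond order 0.18), C10-O1 at 2.18 Å (0.17), H1-O2 at 1.65 Å (0.13), O1-H1 at 1.00 Å (0.72), O1-O3 at 1.70 Å (0.70).

Where is the summit? In the calculation the transition state comes at 42% of the stretch of the path in which the bonds change. The climb to it comes out as a barrier of 20.9 kcal/mol in electronic energy above the complex of the two partners at B3LYP-D3(BJ)/def2-SVP in the gas phase. On the same geometries the second method yields a barrier of 30.3 kcal/mol in electronic energy above the complex of the two partners at ωB97M-V/def2-TZVP//B3LYP-D3(BJ)/def2-SVP in the gas phase. For the height, the blind forecast of 19.0 kcal/mol for the barrier in electronic energy above the complex of the two partners at B3LYP-D3(BJ)/def2-SVP in the gas phase lies 1.9 kcal/mol under the calculated value and counts as a hit. As to the place of the saddle point, the blind forecast that the transition state would be central does not hold: judged by how far the bond changes have come, the transition state is early.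

At the summit itself the hydrogen deserves a look. The bond orders say that at the transition state, O1-H1 is less advanced than O1-O3, and that C10-O1 is further along than O1-H1 at the transition state.

Beyond the summit, keep your eye on the same five bonds, and on H1 between its two oxygens in particular: at 75% of the stretch of the path in which the bonds change the electronic energy at B3LYP-D3(BJ)/def2-SVP in the gas phase is 9.0 kcal/mol above the complex of the two partners, with C7-O1 at 1.79 Å (bond order 0.68), C10-O1 at 1.75 Å (0.66), H1-O2 at 1.43 Å (0.31), O1-H1 at 1.13 Å (0.54), O1-O3 at 2.15 Å (0.15).

How does the hydrogen shift relate to the rest? Its two bonds can be taken as a pair: along the path H1-O2 and O1-H1 change together. Set against the peroxide bond, along the path O1-O3 changes before O1-H1. The sequence of carbon-oxygen bond and hydrogen: the blind forecast that C10-O1 would change before O1-H1 along the path holds: along the path O1-H1 lags behind C10-O1.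

What remains is the shape of the path as a whole. The forecast that the path would run in two stages does not hold: the path has a single stage.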